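`N[c:7]1[c:8](N)[c:5](O)[nH][cH:9]1`

What has to be made and broken at C5, C7, C8 and C9 in `N[c:7]1[c:8](N)[c:5](O)[nH][cH:9]1>>N[C:7]1=[C:8](N)[C:5]2(O)N[CH:9]12`, and how far is the barrier of this step corrected?

The steps classed with this one are steps that start from one molecule, taken from two public data sets and computed anew; they share one pattern of bonds with it: a carbon-carbon bond forms, an aromatic carbon-carbon bond becomes a double bond, two aromatic carbon-carbon bonds become single bonds and two aromatic carbon-nitrogen bonds become single bonds. The sorting looks at the changing bonds and at which of them share an atom, at nothing beyond in the molecule; the members hold up to 9 non-hydrogen atoms.

In this molecule the bond to be made is C5-C9, between the two carbons that flank the ring nitrogen. The reactant is a pyrrole: a five-membered aromatic ring of four carbons and one nitrogen, which bears a hydrogen. C5 carries a hydroxyl group and C9 a hydrogen, and these two carbons are the ends of the new bond. C7 and C8, the other two ring carbons, each carry an amino group; C8 is bonded to C5, and C7 is bonded to C9. As drawn, one bond forms, no bond is broken outright, and the remaining change is a shift of bond order among the ring carbons. C5-C8 drops to a single bond, C7-C9 drops to a single bond, and C8-C7 rises to a double bond. The product has two fused rings that share the new C5-C9 bond: a four-membered ring of C5, C8, C7 and C9, and a three-membered ring of C5, C9 and the nitrogen. C5 now bears the hydroxyl group on a saturated carbon, C9 is saturated with its hydrogen, and C7 and C8 hold the double bond with their amino groups.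

One level throughout, B3LYP-D3(BJ)/def2-SVP, geometries and harmonic frequencies included; 298.15 K, an ideal gas at 1 atm; in this class one molecule passes through the saddle point; each barrier is taken from the minimum at the reactant end of the path. A free energy of activation holds more than the electronic barrier: the changes in zero-point energy and thermal enthalpy, and the entropy change times minus the temperature. A correction of -1.6 kcal/mol leads from this step's barrier of 83.3 kcal/mol in electronic energy to 81.7 kcal/mol in free energy. -1.8 kcal/mol is the median correction over 58 of the class's steps, and -2.8 kcal/mol to -0.9 kcal/mol holds four in five of them; the step told here lies inside that range. To estimate a further step of this class, take 1.8 kcal/mol off its electronic barrier and expect to be within 1.0 kcal/mol, as for at least four in five counted steps. Applied here the rule yields 81.5 kcal/mol, the calculation 81.7 kcal/mol; that leaves 0.2 kcal/mol, which is inside the margin.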